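Start with what you can read off the drawing: `CCC[C:9]#[N+:1][S-:6].c1ccc([C:4]#[CH:2])nc1>>CCC[c:9]1[n:1][s:6][c:4](-c2ccccn2)[cH:2]1`. What sits on the reacting atoms? In the nitrile sulfide the chain runs C9, N1, S6, and C9 carries a propyl group. On the alkyne, C4 carries the pyridine ring and C2 carries a hydrogen. Which bonds must form? C9-C2 forms and S6-C4 forms. The product has a five-membered ring holding one sulfur and one nitrogen.

As drawn, from left to right, this step is a 1,3-dipolar cycloaddition of a nitrile sulfide to an alkyne.

What would you predict from the structures alone? The forecaster reasoned that the dipole was fragile. It thought the weak nitrogen-sulfur bonding would make for an easy addition. The forecaster expected a strongly downhill step. It reasoned that a triple bond and a high-energy dipole were traded for two new bonds and a ring conjugated with pyridine.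

So how high is the barrier? Fix the ground rules now: what follows is electronic energy at ωB97M-V/def2-TZVP on geometries from B3LYP-D3(BJ)/def2-SVP in the gas phase wherever nothing else is named, with each barrier counted from the separated molecules. For this saddle point the calculation gives a barrier of 10.1 kcal/mol in electronic energy above the separated molecules at ωB97M-V/def2-TZVP//B3LYP-D3(BJ)/def2-SVP in the gas phase. The blind forecast of 10.0 kcal/mol for the barrier in electronic energy above the separated molecules at ωB97M-V/def2-TZVP//B3LYP-D3(BJ)/def2-SVP in the gas phase was 0.1 kcal/mol too low, which counts as a hit.

Now walk through the kinds of energy, keeping the same zero. Add the zero-point term and you have a barrier of 10.5 kcal/mol in electronic energy with zero-point energy above the separated molecules at ωB97M-V/def2-TZVP//B3LYP-D3(BJ)/def2-SVP in the gas phase. Thermal terms bring you to a barrier of 10.4 kcal/mol in enthalpy above the separated molecules at ωB97M-V/def2-TZVP//B3LYP-D3(BJ)/def2-SVP in the gas phase. Next you reach a barrier of 22.7 kcal/mol in free energy (harmonic, 1 atm) above the separated molecules at ωB97M-V/def2-TZVP//B3LYP-D3(BJ)/def2-SVP in the gas phase.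

What does the treatment of low modes after Grimme do? It gives each vibration an entropy between that of a harmonic oscillator and that of a free rotor, closer to the rotor the softer the vibration, while the other terms stay harmonic. That treatment yields a barrier of 24.0 kcal/mol in free energy (low modes after Grimme, 1 atm) above the separated molecules at ωB97M-V/def2-TZVP//B3LYP-D3(BJ)/def2-SVP in the gas phase.

And the standard state? Change it and the harmonic treatment yields a barrier of 20.8 kcal/mol in free energy (harmonic, 1 M) above the separated molecules at ωB97M-V/def2-TZVP//B3LYP-D3(BJ)/def2-SVP in the gas phase. The Grimme treatment then yields a barrier of 22.1 kcal/mol in free energy (low modes after Grimme, 1 M) above the separated molecules at ωB97M-V/def2-TZVP//B3LYP-D3(BJ)/def2-SVP in the gas phase.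

From where do you count? Everything so far starts at the separated molecules. Take the complex as your zero, and the calculation shows a barrier of 18.9 kcal/mol in electronic energy above the complex of the two partners at ωB97M-V/def2-TZVP//B3LYP-D3(BJ)/def2-SVP in the gas phase. On that zero the free-energy count comes to a barrier of 20.0 kcal/mol in free energy (harmonic, 1 atm) above the complex of the two partners at ωB97M-V/def2-TZVP//B3LYP-D3(BJ)/def2-SVP in the gas phase.

Where does the step lead? The calculation finds a reaction energy in electronic energy between the separate, relaxed molecules of the two sides at ωB97M-V/def2-TZVP//B3LYP-D3(BJ)/def2-SVP in the gas phase that comes to -88.1 kcal/mol. The blind forecast of -68.0 kcal/mol for the reaction energy in electronic energy between the separate, relaxed molecules of the two sides at ωB97M-V/def2-TZVP//B3LYP-D3(BJ)/def2-SVP in the gas phase was 20.1 kcal/mol too high. The path has a reaction energy in electronic energy between the minima at the two ends of the path at ωB97M-V/def2-TZVP//B3LYP-D3(BJ)/def2-SVP in the gas phase that comes to -79.3 kcal/mol. The step also has a reaction energy in electronic energy between the minima at the two ends of the path at B3LYP-D3(BJ)/def2-SVP in the gas phase that comes to -73.5 kcal/mol.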